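The formyl member: `[CH2:9]=[S+:8][O-:4].C/[CH:3]=[CH:6]\C=O>>C[C@@H:3]1[CH2:9][S:8][O:4][C@@H:6]1C=O`. The propanoyl member: `[CH2:9]=[S+:8][O-:4].CCC(=O)/[CH:6]=[CH:3]\C>>CCC(=O)[C@@H:6]1[O:4][S:8][CH2:9][C@@H:3]1C`. Read from left to right, both reactions drawn here are of one class: each is a 1,3-dipolar cycloaddition of a sulfine (a thiocarbonyl oxide) to an alkene.

What stays the same in both reactions is the sulfine and the methyl-bearing end of the alkene. In the formyl member and the propanoyl member alike, one molecule is the sulfine, a three-atom chain in which the methylene carbon C9 is double-bonded to the positively charged sulfur S8, and S8 is singly bonded to the negatively charged oxygen O4. The other molecule is an alkene whose double bond joins C3 and C6; C3 carries a methyl group, and C6 carries an acyl group. In both reactions two bonds form: C9-C3 and O4-C6. No bond breaks as drawn: C9-S8 drops to a single bond, and C3-C6 drops to a single bond. The one group that is changed stands on C6, an atom that gains a bond: the formyl member has the formyl group there, with a hydrogen on its carbonyl carbon, and the propanoyl member has the propanoyl group, with an ethyl group in that place. Each product is a saturated five-membered ring, running C3, C9, S8, O4, C6, with neutral sulfur and oxygen adjacent, the methyl group on C3 and the formyl or propanoyl group on C6.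

One set of geometries, from B3LYP-D3(BJ)/def2-SVP, serves both levels; all barriers here are electronic energies in the gas phase; the zero of both barriers is the separated molecules; gaps of 1.0 kcal/mol or less are left uncalled. The formyl member's barrier stands at 15.7 kcal/mol and the propanoyl member's at 15.2 kcal/mol at B3LYP/def2-SVP: 0.5 kcal/mol apart, and so too close to call. For the formyl member the barrier at B3LYP-D3(BJ)/def2-SVP is 8.2 kcal/mol, for the propanoyl member it is 7.0 kcal/mol; the gap is 1.2 kcal/mol, and the lower barrier is the propanoyl member's. The formyl member's barrier moves by -7.5 kcal/mol from B3LYP/def2-SVP to B3LYP-D3(BJ)/def2-SVP, the propanoyl member's by -8.2 kcal/mol; the gap between the two, counted as the propanoyl member's barrier less the formyl member's, changes from -0.5 kcal/mol to -1.2 kcal/mol, by 0.7 kcal/mol. Over 436 counted pairs, made of 356 reactions of this class, the sizes of the moves have these medians: 10.2 kcal/mol for a barrier, 0.6 kcal/mol for a gap; for eight of ten gaps the move is 1.1 kcal/mol or less; among the 280 pairs with a called gap at B3LYP/def2-SVP the order is the same at B3LYP-D3(BJ)/def2-SVP for 250, the other way round for none and too close to call for 30; this pair is among those counted. For a further pair of this class, the gap at B3LYP/def2-SVP carries over to B3LYP-D3(BJ)/def2-SVP as it is, within 1.1 kcal/mol in eight cases of ten; a barrier by itself moves by 10.2 kcal/mol in the median, at least twice as far as a gap (0.6 kcal/mol); how true either level is lies outside these numbers. With 0.7 kcal/mol, the move of this pair's gap lies within the allowance of 1.1 kcal/mol; and an order that cannot be called at B3LYP/def2-SVP is called at B3LYP-D3(BJ)/def2-SVP: the lower barrier is the propanoyl member's.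

How often such an estimate holds was counted on some computed cases of the class; for further cases it may hold less often.

A basis as small as def2-SVP describes oxidised sulfur poorly. On the same geometries the more reliable ωB97M-V/def2-TZVP gives barriers of 19.5 kcal/mol for the formyl member and 18.6 kcal/mol for the propanoyl member.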